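`[CH:1]#[N+:6][CH2-:7].FC(F)(F)[C:3]#[N:4]`

What can one group on C3 do to the way a ring closes? In `[CH:1]#[N+:6][CH2-:7]`, C1 is triply bonded to N6, and N6 carries the methylene end C7, with a positive formal charge on N6 and a negative one on C7. The partner `FC(F)(F)[C:3]#[N:4]` has C3 triply bonded to N4, and C3 bears the trifluoromethyl group; in `COC[C:3]#[N:4]` the same carbon bears the methoxymethyl group. That group is the one change in the pair. The whole step for the trifluoromethyl member is drawn as `[CH:1]#[N+:6][CH2-:7].FC(F)(F)[C:3]#[N:4]>>FC(F)(F)[C:3]1=[N:4][CH2:7][N:6]=[CH:1]1`. C1-C3 forms, C7-N4 forms, and each end of one molecule is joined to an end of the other. The product `FC(F)(F)[C:3]1=[N:4][CH2:7][N:6]=[CH:1]1` holds a five-membered ring. The varied group sits directly on C3, an atom that gains a bond; N4, which gains the other new bond, is bonded to C3.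

Two questions are open. How high is the barrier with each group? And at the transition state, does the change show at C1-C3, the bond on the substituted carbon, at C7-N4, the bond reached through N4, or at both? Energies are given in electronic energy at ωB97M-V/def2-TZVP//B3LYP-D3(BJ)/def2-SVP in the gas phase, unless something else is named, and a barrier is counted from the separated molecules. From the trifluoromethyl member to the methoxymethyl member the barrier in electronic energy above the separated molecules at ωB97M-V/def2-TZVP//B3LYP-D3(BJ)/def2-SVP in the gas phase goes up by 6.5 kcal/mol, from -0.7 kcal/mol to 5.8 kcal/mol. The geometry calculation has energies of its own: the barrier in electronic energy above the separated molecules at B3LYP-D3(BJ)/def2-SVP in the gas phase for the methoxymethyl member, 3.3 kcal/mol, is higher than that for the trifluoromethyl member, -3.3 kcal/mol.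

The transition states come next, bond by bond. Bond orders are Wiberg bond orders in the IAO basis, at B3LYP-D3(BJ)/def2-SVP. At the substituted carbon, C1-C3 at the transition state of the trifluoromethyl member, 2.19 Å, is shorter than that bond at the transition state of the methoxymethyl member, 2.23 Å. How far has that bond come in bond order? The share of its change in bond order that C1-C3 has made at the transition state of the trifluoromethyl member, 23%, and that at the transition state of the methoxymethyl member, 26%, are about the same. The other new bond reaches N4, the neighbour of C3. C7-N4 at the transition state of the trifluoromethyl member, 2.62 Å, is longer than that bond at the transition state of the methoxymethyl member, 2.33 Å. In bond order, the share of its change in bond order that C7-N4 has made at the transition state of the trifluoromethyl member, 13%, is smaller than that at the transition state of the methoxymethyl member, 22%. How do the two new bonds stand against each other within the methoxymethyl member? C1-C3 and C7-N4 are about equally far along at the transition state of the methoxymethyl member. As for the position on the path, the transition state is early in both members. For the end of the step, the reaction energy in electronic energy between the separate, relaxed molecules of the two sides at ωB97M-V/def2-TZVP//B3LYP-D3(BJ)/def2-SVP in the gas phase for the methoxymethyl member, -65.3 kcal/mol, is higher than that for the trifluoromethyl member, -73.7 kcal/mol. Does the barrier go with a bond distance at the transition state in this pair? In this pair the lower barrier in electronic energy above the separated molecules at ωB97M-V/def2-TZVP//B3LYP-D3(BJ)/def2-SVP in the gas phase goes with the longer C7-N4 distance at the transition state.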